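Let's take the bonds that have to be made and broken in this step: `C12C=C(OC=C2[C@H](O)[C@](C(C=1C[C@H](C)/[C:9](=[CH:7]/[C@@H](O)C)[O:4][CH2:2][CH:8]=[CH2:5])=O)(O)C)C>>O1C=C2[C@H](O)[C@@](C(=O)C(=C2C=C1C)C[C@H](C)[C:9](=[O:4])[C@H:7]([C@H](C)O)[CH2:5][CH:8]=[CH2:2])(C)O`. Read the labels on both sides. In the reactant O4 is bonded to C2 and to C9, and C5 is the methylene end of an alkene. In the product O4 sits on C9 alone, and C5 is bonded to C7. So C5-C7 forms and C2-O4 breaks. The change drawn is a Claisen rearrangement of an allyl enol ether.

What else changes in the drawing? C9-C7 turns into a single bond and O4-C9 rises to a double bond. C8-C2 turns into a double bond and C5-C8 drops to a single bond. You get a ketone at C9 and a new terminal alkene with C2 as its methylene end.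

Now, what sits on the reacting atoms? C7 carries one hydrogen and a hydroxyethyl group, and in the product it is a stereocentre. C9 carries a branched carbon with a methyl group. Through a methylene, that carbon joins two fused six-membered rings, which hold a ring oxygen, a ring ketone and two hydroxyl groups. C2, C8 and C5 carry hydrogens alone.

So what is open? How long are the two key bonds at the saddle point? How far has each one changed there? And what is the barrier?

Begin with the lengths. For reference, the calculation finds C2-O4 of length 1.43 Å at the path's start and a C5-C7 distance of 1.56 Å at the path's product end. Between those two pictures lie C5-C7 at 2.25 Å and C2-O4 at 1.89 Å in the transition structure.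

Next, bond orders: GFN2-xTB provided the Wiberg bond orders. The two key bonds appear as C5-C7 with a bond order of 0.32 at the saddle point and C2-O4 with a bond order of 0.45. What about the enol part of the molecule? There you find C9-C7 with a bond order of 1.46 and O4-C9 with a bond order of 1.33. And the allyl part? It shows C8-C2 with a bond order of 1.38 and C5-C8 with a bond order of 1.55.

Now for the height. Behind the geometries and energies stands OrbMol v2, a neural network potential. Throughout, the zero is the minimum at the start of the path, with gas-phase electronic energy, unless said otherwise. For this step the calculation arrives at a 28.7 kcal/mol barrier. And how does the product compare with the reactant? Here you have a -22.2 kcal/mol reaction energy, from one end of the path to the other. The path was traced from a single initial conformer. The potential was trained to match ωB97M-V/def2-TZVPD. A correction fitted to DFT on similar steps lowered the energy of the saddle point by three tenths of a kcal/mol.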